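`c1c([nH]c2c1c(OC[C@@H](O)C[N:9]1C(C[C@@H](CC1)c1sc3c(c(ccc3)OC)c1)(C)C)ccc2)C.C[CH2:1][Br:7]`

Student: When one saddle point is quoted with several barrier numbers, which of them is "the barrier"?

Tutor: Let us take the bonds to be made and broken, N9-C1 and C1-Br7, in this reaction as drawn: `c1c([nH]c2c1c(OC[C@@H](O)C[N:9]1C(C[C@@H](CC1)c1sc3c(c(ccc3)OC)c1)(C)C)ccc2)C.C[CH2:1][Br:7]>>COc1cccc2sc([C@@H]3CC[N@@+:9](C[C@H](O)COc4cccc5[nH]c(C)cc45)([CH2:1]C)C(C)(C)C3)cc12.[Br-:7]`. N9-C1 forms, and C1-Br7 breaks. In the substrate, N9 is a ring nitrogen bearing three carbons, and the ring it belongs to is drawn with six members. C1 is the methylene carbon of the bromoethane, bonded to Br7 and to a methyl group. In the product, N9 carries four carbon substituents and a positive formal charge, and Br7 stands alone as bromide. The drawing shows a substitution of halide by a tertiary amine.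

So what is open? How high does the saddle point stand, in which kind of energy, and from which zero is that height counted?

We begin with the setting: gas-phase electronic energy, with barriers counted from the separated molecules, unless said otherwise. Behind coordinates and energies stands OrbMol v2, a neural network potential. Here the step has a barrier that comes to 24.6 kcal/mol above the separated molecules, in electronic energy. A single initial conformer stands behind the barrier.

Next comes another kind of energy, with low modes after Grimme. That treatment counts each vibration as something between an oscillator and a free rotor, and the softer the vibration, the closer it stands to the rotor. The same saddle point now shows a barrier that comes to 39.3 kcal/mol above the separated molecules, in free energy (Grimme's treatment of low modes, 298 K, 1 atm). Free energy in place of electronic energy lifts the barrier measured from the isolated molecules by 14.7 kcal/mol.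

Where does the count begin? The substrate and the bromoethane offer a second zero beside the separated molecules, namely the pair held in contact. That second zero gives a barrier that comes to 29.4 kcal/mol above the complex of both partners, in electronic energy. The electronic barrier is 4.8 kcal/mol higher from the two partners' complex than from the separated molecules. For the other kind of energy, the same zero carries a barrier that comes to 32.0 kcal/mol above the partners' complex, in free energy. The potential was built to copy ωB97M-V in def2-TZVPD.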